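`[C:10](/C=C/c1ccc(C(F)(F)F)cc1)([N:7]1[CH2:8][C@H:4]([OH:1])[C@H:5]([OH:2])[CH2:9][CH2:6]1)=[O:3]`

The part that moves is the ring C6-C9-C5-C4-C8-N7 of this amide: `[C:10](/C=C/c1ccc(C(F)(F)F)cc1)([N:7]1[CH2:8][C@H:4]([OH:1])[C@H:5]([OH:2])[CH2:9][CH2:6]1)=[O:3]`

The step is a piperidine ring passing out of its chair. Hydroxyl groups sit on the neighbouring ring carbons C5 and C4. From C4 the ring reaches N7 through C8, and from C5 it reaches N7 through C9 and C6. N7 also carries the carbonyl carbon C10, which bears O3 and an alkene leading to a benzene ring with a trifluoromethyl group at the opposite ring position. The alkene and both attached groups lie outside the moving part, and no bond forms or breaks along the path. The chair is the one in which O2 on C5 is equatorial and O1 on C4 is axial. The two minima are a chair and a twist-boat. The source of the energies and structures is OrbMol v2, which is a neural network potential.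

The forecaster read the ring as a tertiary amide, with N7 held almost flat and conjugated with the carbonyl, and judged the chair a little easier to distort than cyclohexane. It placed the main cost on the carbon side, where eclipsing had to develop around C9-C5 and C5-C4, right at the oxygen-bearing carbons, and it set the barrier a little below the cyclohexane value. It then added a small charge for the hydrogen bond between the two hydroxyl groups, which weakened for a moment as the O1-C4-C5-O2 torsion moved through the barrier. Most of that bond was thought to return in the twist-boat, which could recover a gauche torsion. The axial O1 was also expected to lose its syn-axial contacts there and perhaps to approach O3, for a further small relief. The aryl alkene counted as a remote spectator, though the amide had to stay planar. On these grounds the forecaster placed the twist-boat above the chair by less than in the parent ring.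

Gas-phase electronic energy is meant, measured from the starting form. The step from the chair to the twist-boat has a barrier of 8.8 kcal/mol. The path started from a single starting conformer. On the barrier the forecaster said 9.8 kcal/mol, which is 1.0 kcal/mol too high. The second minimum sits 7.0 kcal/mol above the first. The guess for the end minus the start, 4.5 kcal/mol, was 2.5 kcal/mol too low. The twist-boat sits behind a barrier of 1.8 kcal/mol for the way back. Two readings follow the amide group along the path. The sum of the three bond angles at N7 reads 360° in the transition structure, against about 355° in the chair and about 360° in the twist-boat. The tilt about C10-N7, counted from flat, measures about 0° at the saddle point. The potential aims to copy ωB97M-V/def2-TZVPD. Whether this chair is the lower of the two was not computed. The step ends short of the other chair, which was left out.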